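What could the forecaster see, and what not? It saw the structures, the bonds that change, the level and the medium. It saw no number of the calculation: no length, no charge, no energy. The step as drawn runs `COC(=O)[C:1]1=[C:5](OC(C)=O)[C@H:3]2O[C@@H:4]1[CH:8]=[CH:7]2>>COC(=O)[c:1]1[c:5](OC(C)=O)[cH:3]o[cH:4]1.[CH:7]#[CH:8]`.

As drawn, from left to right, this step is a retro-Diels-Alder loss of an alkyne from a 7-oxanorbornadiene to a furan.

Which atoms take part? In the reactant, C3 and C4 are the two ring carbons joined through the bridging oxygen. C1 carries the ester group and C5 carries the acetoxy group, and these two carbons are doubly bonded in the drawing. C4 is joined to C1, and C3 is joined to C5. C7 and C8 form the bare two-carbon bridge. The bonds C3-C7 and C4-C8 break, C7 and C8 leave as `C#C`, and the remaining ring atoms make up the furan `COC(=O)c1cocc1OC(C)=O`.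

What should come of these structures? The forecaster reasoned that the gain of the furan ring would be offset by the cost of free alkyne and of two lost carbon-carbon bonds. It expected the ester and acetoxy groups to lower the barrier slightly. The forecaster argued that the two breaking bonds were of one type, so any difference between them should be small. It expected the ester group on C1 and the acetoxy group on C5 to leave C3-C7 a little shorter than C4-C8. The forecaster reasoned that stretching would have to go on for a while before the new ring paid back, and it concluded that the transition state should lie midway along the path.

How many stages does the path have? Along the path the bonds change in one stage, and the transition state has a single imaginary frequency of 562i cm-1. Of the stretching of the two breaking bonds in the imaginary mode, C4-C8 makes up 56%.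

How long are the two bonds at that point? The reactant starts from C3-C7 at 1.55 Å at the reactant end of the path and C4-C8 at 1.55 Å. The optimised structure has C3-C7 at 2.22 Å at the transition state, and the forecast of 2.18 Å for C3-C7 came out 0.04 Å too short, which counts as a hit. On the side of the ester group, the same structure has C4-C8 at 2.10 Å, and the forecast of 2.22 Å for C4-C8 came out 0.12 Å too long, which counts as a hit. C3-C7 at the transition state, 2.22 Å, is longer than C4-C8, 2.10 Å. The blind forecast that C3-C7 would be the shorter of the two does not hold.

How far has the bonding moved on at the transition state? By bond order is meant the Wiberg bond order in the IAO basis, by charge the IAO charge, at B3LYP-D3(BJ)/def2-SVP. The calculation shows C3-C7 with a bond order of 0.35 at the transition state and C4-C8 with a bond order of 0.41. Within the ring stand C3-C5 with a bond order of 1.29, C1-C4 with a bond order of 1.25 and C5-C1 with a bond order of 1.40, and the bridge has C8-C7 with a bond order of 2.50. C3-C7 has covered 63% of the way to its product bond order, and C4-C8 has covered 57% of the way to its product bond order. The two breaking bonds have made 60% of their change in bond order on average, with a synchronicity of 0.95 at the transition state. The blind forecast that the transition state would be central does not hold: the saddle point is late.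

What of the charges on the departing carbons? The reactant has a charge of -0.15 e on C7 at the reactant end of the path and a charge of -0.15 e on C8. The transition state has a charge of -0.21 e on C7 at the transition state and a charge of -0.21 e on C8.

What does the step cost? The level is ωB97M-V/def2-TZVP//B3LYP-D3(BJ)/def2-SVP in the gas phase and the energies are given in electronic energy, unless something else is named; a barrier is counted from the reactant at its lowest located minimum. Between the two sides, the calculation arrives at a reaction energy of 19.3 kcal/mol in electronic energy between the separate, relaxed molecules of the two sides at ωB97M-V/def2-TZVP//B3LYP-D3(BJ)/def2-SVP in the gas phase. For the climb itself, the barrier in electronic energy above the reactant at its lowest located minimum in the gas phase, always with the saddle point and the minima on both sides as optimised at B3LYP-D3(BJ)/def2-SVP, comes to 38.5 kcal/mol at B3LYP-D3(BJ)/def2-SVP, 37.1 kcal/mol at B3LYP-D3(BJ)/def2-TZVP, 39.9 kcal/mol at M06-2X/def2-TZVP, 44.2 kcal/mol at ωB97X-D/def2-TZVP and 43.5 kcal/mol at ωB97M-V/def2-TZVP. The blind forecast of 37.0 kcal/mol for the barrier in electronic energy above the reactant at its lowest located minimum at ωB97M-V/def2-TZVP//B3LYP-D3(BJ)/def2-SVP in the gas phase came out 6.5 kcal/mol too low.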